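How far along its path does the saddle point of the step `C/[N+:1]([CH2-:7])=[CH:4]/C#N.Br[C:9]#[CH:8]>>C[N:1]1[CH2:7][CH:8]=[C:9](Br)[C@@H:4]1C#N` lie, and where does that place it among the steps of its class?

Two bonds have to be made, C4-C9 and C7-C8, and no bond breaks outright, while C9-C8 drops to a double bond from the triple bond of the alkyne. The step drawn here, read from left to right, is a 1,3-dipolar cycloaddition of an azomethine ylide to an alkyne.

The ylide is `[CH2-]/[N+](C)=C\C#N`, which with its labels reads `C/[N+:1]([CH2-:7])=[CH:4]/C#N`. Its central atom N1 carries the formal positive charge and three substituents: a methyl group, the methylene end C7, and C4, to which it is double-bonded. C7 carries the formal negative charge and two hydrogens. C4 bears one hydrogen and the cyano group. The two carbon ends of the ylide are therefore different as drawn: one has a cyano group on it, and the other has only hydrogens.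

The alkyne is `C#CBr`, with the labels `Br[C:9]#[CH:8]`. It has two carbons: C9 bears the bromine and C8 bears a hydrogen.

The new bond C4-C9 joins the carbon with the cyano group to the carbon with the bromine. The new bond C7-C8 joins the methylene end to the carbon with the hydrogen.

The product is `CN1CC=C(Br)[C@@H]1C#N`, labelled `C[N:1]1[CH2:7][CH:8]=[C:9](Br)[C@@H:4]1C#N`. Its ring has five members, one nitrogen and four carbons. N1 is now neutral, keeps its methyl group and stands singly bonded to C4 and C7. C4 is a stereocentre, drawn with one configuration, and it bears the cyano group and one hydrogen. C7 is a ring methylene group. C8 and C9 are joined by the ring's double bond, with a hydrogen on C8 and the bromine on C9. The bromine and the cyano group thus stand on neighbouring ring atoms, C9 and C4.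

At B3LYP-D3(BJ)/def2-SVP in the gas phase: electronic energies, counted from the complex of the two partners; a bond's progress is the share made of its change in Wiberg bond order between the path's two ends. The step has a barrier of 5.4 kcal/mol and a reaction energy of -73.2 kcal/mol. The saddle point has C4-C9 at 2.53 Å (bond order 0.18) and C7-C8 at 2.45 Å (bond order 0.22). On the mean the two forming bonds have come 19% of their way at the saddle point; the 123 steps of its class computed alike show a median of 21%, eight of ten between 15% and 23%: this step lies inside that span. Cut in two at their median reaction energy, -67.2 kcal/mol, these steps part so: the more downhill half has its saddle points at a median of 19%, the other half at 22%: in this class the bonds have come less far at the saddle points of the more downhill steps; this step is of the more downhill half. Three classes, computed alike and ordered by their median reaction energies, each with that median and, behind it, the median of how far the bonds have come at its saddle points: this step's class, 123 steps: -67.2 kcal/mol, 21%; a transfer of two hydrogens from formic acid to an imine, drawn as one step, 37 steps: -17.3 kcal/mol, 50%; a Cope rearrangement, 509 steps: -2.0 kcal/mol, 49%.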